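`[Rh+2:3]<-1<-2<-3<-4([O:1]C(=[O:4])C(C)(C)C)(<-[c]5([c]4([c]3([c-]2(C)[c]15C)C)C)C)<-[n:2]1c(-c2[nH]nc(-c3ccc(O)cc3)[cH:6]2)cc(-c2ccc(O)cc2)cc1`

Start next to the metal, with the groups that hold Rh3 in this step. `[Rh+2:3]<-1<-2<-3<-4([O:1]C(=[O:4])C(C)(C)C)(<-[c]5([c]4([c]3([c-]2(C)[c]15C)C)C)C)<-[n:2]1c(-c2[nH]nc(-c3ccc(O)cc3)[cH:6]2)cc(-c2ccc(O)cc2)cc1>>[Rh+2:3]<-1<-2<-3<-4<-5(<-[c-]6([c]5(C)[c]4([c]3([c]26C)C)C)C)(<-[O:1]=C([OH:4])C(C)(C)C)[c:6]2c(-c3cc(cc[n:2]13)-c1ccc(O)cc1)[nH]nc2-c1ccc(O)cc1` At the start Rh3 bears pentamethylcyclopentadienyl and pivalate. O1 is the carboxylate oxygen on the metal, and O4 is its partner, double-bonded to the same carbon. N2, in a pyridine ring, takes the third place on Rh3. On the carbon beside N2, that ring carries a pyrazole ring, and C6 of the pyrazole holds H6. One hydroxyphenyl group hangs from the pyridine ring and another from the pyrazole ring.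

What kind of step is this? In kind, the step is a metalation of an aromatic carbon by rhodium, with the proton passed to a bound carboxylate. Which bonds change? As drawn, Rh3-C6 and H6-O4 form, and C6-H6 breaks. The origin of both energies and geometries is a neural network potential, OrbMol v2. Now read the end of the drawing. Rh3, N2, C6 and two carbons form a new five-membered ring. O1, now double-bonded to carbon, holds the metal through a lone pair, and O4, now single-bonded to that carbon, carries the former H6.

The drawing leaves you some questions. Where is C6 when the step begins? At the start C6 touches Rh3, although the drawing gives no bond. How far does it travel? Before the step Rh3-C6 is 2.51 Å, at the saddle point 2.18 Å, after the step 2.04 Å. Does O1 stay on the metal throughout? Rh3-O1 is 2.06 Å before the step, 2.11 Å in the transition structure and 2.17 Å after the step. What does the hydrogen do on its way across? Before the step C6-H6 is 1.08 Å, at the transition state 1.34 Å, and at the transition state H6-O4 is 1.28 Å, after the step 0.99 Å. Along what line does it pass between its two partners? The angle C6-H6-O4 is 174° at the saddle. How does the metal place C6 against its other two donors? At the transition state the angle O1-Rh3-C6 comes to 97°, and at the transition state the angle N2-Rh3-C6 is 77°, after the step 78°.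

Turn now to the energies, and first to how you got them. OrbMol v2 approximates ωB97M-V/def2-TZVPD; a small network trained at that level on like steps corrected the electronic energies. The whole is a singly charged cation, treated without a counterion. What does the step cost you? The measure is gas-phase electronic energy, from the starting minimum. The climb takes an 11.4 kcal/mol barrier. The barrier is that of one initial conformer. The barrier starts from the form with a free carboxylate arm, not from the chelate. Where does the step leave you? The step ends 1.1 kcal/mol below its start, and you read 12.5 kcal/mol for the reverse step. One caution stays with these figures: zero-point energy is missing from the electronic energies, while a hydrogen moves in this step.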